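`COC(OC)[C@H:1]([CH:2]=[CH2:9])[N+:5](C)(C)[O-:6]>>COC(OC)/[CH:1]=[CH:2]\[CH2:9][O:6][N:5](C)C`

`C[N+:5](C)([C@@H:1](c1ccccc1)[CH:2]=[CH2:9])[O-:6]>>C[N:5](C)[O:6][CH2:9]/[CH:2]=[CH:1]\c1ccccc1`

Read from left to right, both reactions drawn here are of one class: each is a [2,3]-Meisenheimer rearrangement of an allylic amine oxide.

A single group distinguishes the two structures: the dimethoxymethyl member bears a dimethoxymethyl group on C1, and the phenyl member bears a phenyl group there. The rest of the connectivity is the same in both. Each reactant is a tertiary amine oxide: N5 carries a formal positive charge, two methyl groups, C1 and O6, and O6 carries a formal negative charge. C1 is a stereocentre with one hydrogen, and it is also joined to C2, which is doubly bonded to the terminal methylene carbon C9. In both reactions the bond C9-O6 forms and the bond C1-N5 breaks, while C9-C2 drops to a single bond and C2-C1 rises to a double bond. The changed group stands directly on C1, the atom whose bond to N5 breaks. In the dimethoxymethyl member it is attached through a carbon bearing two methoxy groups and one hydrogen; in the phenyl member it is attached through one carbon of its six-membered ring. Each product is an uncharged open chain: N5 keeps its two methyl groups and its bond to O6, and the double bond between C2 and C1 is drawn cis.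

Two barriers that lie 1.0 kcal/mol or less apart count as too close to call; the barriers are given at B3LYP-D3(BJ)/def2-SVP, in the gas phase, all of them; no structure is optimised anew for the other kind of energy: geometries and harmonic frequencies are those of B3LYP-D3(BJ)/def2-SVP; either member's barrier starts from the reactant at its lowest located minimum; to get the zero-point-corrected energy, the harmonic vibrations' zero-point energy is added to the electronic energy.

The barriers in electronic energy are 15.8 kcal/mol for the dimethoxymethyl member and 11.2 kcal/mol for the phenyl member; between the two lies a gap of 4.6 kcal/mol, the phenyl member being the lower.

In the zero-point-corrected energy, the dimethoxymethyl member has a barrier of 14.4 kcal/mol and the phenyl member one of 10.3 kcal/mol; between the two lies a gap of 4.1 kcal/mol, the phenyl member being the lower.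

Going from electronic energy to the zero-point-corrected energy, the barrier of the dimethoxymethyl member moves by -1.4 kcal/mol, that of the phenyl member by -0.9 kcal/mol; the phenyl member's barrier less the dimethoxymethyl member's makes a gap of -4.6 kcal/mol before the change and of -4.1 kcal/mol after, a move of 0.5 kcal/mol.

For the 68 pairs counted in this class, which 48 reactions make up, a single barrier moves by a median of 1.5 kcal/mol, the gap of a pair by a median of 0.1 kcal/mol, signs left aside; eight of ten gaps stay within 0.4 kcal/mol; of the 37 pairs whose gap is called in electronic energy, the order in the zero-point-corrected energy is the same in 35, the reverse in none and too close to call in 2; the count takes in this pair too.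

With a further pair of the class in view, the estimate of the gap in the zero-point-corrected energy is the gap in electronic energy, to within 0.4 kcal/mol in eight cases of ten; a single barrier is another matter: its median move, 1.5 kcal/mol, is at least twice the gap's, 0.1 kcal/mol; these numbers are on the change of the kind of energy alone, not on how true the harmonic treatment is.

This pair's own move of the gap, 0.5 kcal/mol, lies beyond the 0.4 kcal/mol that covers eight cases of ten; the pair's order holds: the phenyl member has the lower barrier in electronic energy and in the zero-point-corrected energy.

How often such an estimate holds was counted on some computed cases of the class; for further cases it may hold less often.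

The electronic barriers are better taken from ωB97M-V/def2-TZVP, which on the same geometries gives 26.9 kcal/mol for the dimethoxymethyl member and 22.9 kcal/mol for the phenyl member.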